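`CO[CH2:4][CH2:7][Se@@:5](C)=[O:3]`

Which bonds have to be made and broken here? Look for H4-O3, H4-C4, C7-Se5 and C4-C7 in the drawn step: `CO[CH2:4][CH2:7][Se@@:5](C)=[O:3]>>CO[CH:4]=[CH2:7].C[Se:5][OH:3]`. The step drawn here, read from left to right, is a selenoxide syn elimination.

Take the left side with me. What is the reactant? It is one open chain. At one end you have a methoxy group, and its oxygen is bonded to C4. C4 is a methylene carbon: it bears two hydrogens, and we will call one of them H4. A single bond joins C4 to C7, a second methylene carbon, and C7 bears nothing beyond its two hydrogens and its neighbours in the chain. C7 is bonded to Se5. What does Se5 carry? Three groups: C7, a methyl group and O3, an oxygen drawn with a double bond to selenium. The drawing also marks Se5 as a stereocentre.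

Where are the reacting atoms, then? Read along the chain: H4 sits on C4, C4 on C7, C7 on Se5, and O3 on Se5. That gives you a line of five atoms, with H4 at one end and O3 at the other.

What has to change along that line? H4-C4 breaks, and C7-Se5 breaks. H4-O3 forms. C4-C7 rises to a double bond, and Se5-O3 drops to a single bond.

And what stands on the right? One molecule has become two. One product is methoxyethene, with the new double bond C4-C7; C4 keeps the methoxy group. The other is a small selenium compound in which Se5 keeps its methyl group and O3, and O3 now bears the former H4.

In this class one molecule passes through the saddle point; level, geometries and harmonic frequencies: B3LYP-D3(BJ)/def2-SVP; an ideal gas, 298.15 K, 1 atm; barriers count from the reactant at its lowest located minimum. From electronic to Gibbs free energy a barrier adds three changes: zero-point energy, thermal enthalpy, and entropy times minus the temperature. 20.6 kcal/mol in electronic energy, 17.0 kcal/mol in free energy: a correction of -3.6 kcal/mol. In the 69 reactions counted for this class the median correction is -3.6 kcal/mol, four in five from -4.3 kcal/mol to -3.0 kcal/mol; here it lies inside that range. A margin of 0.7 kcal/mol around the electronic barrier less 3.6 kcal/mol took in at least four in five of these reactions: keep it for a further reaction. 20.6 kcal/mol less 3.6 kcal/mol leaves 17.0 kcal/mol; computed: 17.0 kcal/mol; the gap, 0.0 kcal/mol, lies inside the margin. This step's electronic barrier is better taken from ωB97M-V/def2-TZVP, which on the same geometries gives 28.3 kcal/mol.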